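`C[Si](C)(C)[C@@H:9]1[C:2](=O)[CH:1]=[C:4]1F>>C[Si](C)(C)/[CH:9]=[C:4](\F)[CH:1]=[C:2]=O`

`C[Si](C)(C)[C@H:9]1[C:2](=O)[CH:1]=[C:4]1c1ncco1>>C[Si](C)(C)/[CH:9]=[C:4](\c1ncco1)[CH:1]=[C:2]=O`

The two reactions drawn here belong to one class: read from left to right, each is an electrocyclic ring opening of a cyclobutenone to a vinylketene.

What stays the same in both reactions is the core: a four-membered all-carbon ring holding a ketone and one double bond, with a trimethylsilyl group on the ring. In the fluoro member and the oxazol-2-yl member alike, C2 is the carbonyl carbon, C1 carries one hydrogen, and C9 carries one hydrogen and the trimethylsilyl group. C1 and C4 share the ring double bond, and a single bond joins C4 to C9.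

One bond breaks, C2-C9, and that opens the ring. No new bond joins atoms that were apart. C2-C1 rises to a double bond, C4-C9 rises to a double bond, and C1-C4 drops to a single bond.

The one group that is changed sits on C4: a fluorine atom in the fluoro member, and an oxazol-2-yl ring in the oxazol-2-yl member. C4 keeps its three neighbours and stands next to C9, one end of the bond that breaks. Each product is an open chain: C2 is the ketene carbon, double-bonded to oxygen and to C1, and C9 carries the silyl group at the far end of the new C4-C9 double bond.

The two barriers have one kind of zero: the reactant at its lowest located minimum; two barriers that lie 1.0 kcal/mol or less apart count as too close to call; the energies in both media rest on the geometries optimised in the gas phase; the numbers compared are electronic energies at B3LYP-D3(BJ)/def2-SVP.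

For the fluoro member the barrier in the gas phase is 20.8 kcal/mol, for the oxazol-2-yl member it is 24.9 kcal/mol; between the two lies a gap of 4.1 kcal/mol, the fluoro member being the lower.

The barriers in a conductor-like polarizable continuum model of acetonitrile are 22.4 kcal/mol for the fluoro member and 26.3 kcal/mol for the oxazol-2-yl member: the two lie 3.9 kcal/mol apart, and the fluoro member has the lower barrier.

The fluoro member's barrier moves by +1.6 kcal/mol from the gas phase to the conductor-like model of acetonitrile, the oxazol-2-yl member's by +1.4 kcal/mol; the oxazol-2-yl member's barrier less the fluoro member's makes a gap of +4.1 kcal/mol before the change and of +3.9 kcal/mol after, a move of 0.2 kcal/mol.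

Among 350 counted pairs that 307 reactions of the class form, a gap moves by 0.4 kcal/mol in the median where a barrier moves by 1.4 kcal/mol (sizes alone), and by 0.7 kcal/mol or less in eight pairs of ten; where the gap is called in the gas phase, in 237 pairs, the order holds in the conductor-like model of acetonitrile in 213, turns in none and is too close to call in 24; this pair is among those counted.

As for a further pair of this class, the gap in the gas phase carries over to the conductor-like model of acetonitrile as it is, within 0.7 kcal/mol in eight cases of ten; a single barrier is another matter: its median move, 1.4 kcal/mol, is at least twice the gap's, 0.4 kcal/mol; how true the continuum model is lies outside these numbers.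

This pair's own move of the gap, 0.2 kcal/mol, lies within the 0.7 kcal/mol of eight in ten; the order of the two holds, with the fluoro member the lower in the gas phase as in the conductor-like model of acetonitrile.

How often such an estimate holds was counted on some computed cases of the class; for further cases it may hold less often.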